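A sceptic starts from the drawings and from nothing else. The first reaction is `C[CH:11]=[CH2:6].NN(N)[CH:8]=O>>C[CH2:11][CH2:6][C:8](=O)N(N)N`, and the second reaction is `[C-:3]#[O+:5].C/N=[C:9](/N)[N:1](C)O>>C/N=[C:9](/N)[C:3](=[O:5])[N:1](C)O`. How do the barrier for adding the formyl group of a diamino formamide across the double bond of propene and the barrier for inserting carbon monoxide into a carbon-nitrogen bond of a hydroxy guanidine compare, in electronic energy and in free energy?

Trust no arrow until each atom has been traced across it. Start with the left side of the first reaction. Propene is a chain of three carbons: a methyl group stands on C11, and C11 is doubly bonded to the terminal methylene carbon C6. Its partner is a formamide. C8 bears a doubly bonded oxygen, the hydrogen H8 and a nitrogen, and that nitrogen carries two amino groups.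

Now read across the arrow. C8-H8 breaks. C11-H8 forms at one end of the old double bond, and C6-C8 forms at the other end. C6-C11 drops to a single bond. Check the hydrogens: C11 holds one at the start and two at the end, while C6 holds two on both sides. The carbons now run in an unbranched row of four, from the methyl group through C11 and C6 to C8. C8 is still a carbonyl carbon on the same nitrogen, and where it held a hydrogen it now holds a carbon chain. The four bonds that change run around C6, C8, H8 and C11, and these reacting atoms form a ring of four atoms at the transition state. The oxygen on C8, the three nitrogens and the methyl group stand on both sides with their bonds as drawn.

Turn to the second reaction. Carbon monoxide is drawn with a triple bond, a formal minus charge on C3 and a formal plus charge on O5. Its partner has a central carbon, C9, with three nitrogens around it: an imine nitrogen held by a double bond and bearing a methyl group, an amino group, and N1, which bears a methyl group and a hydroxy group.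

Read across this arrow too. N1-C9 breaks. C3-C9 forms and N1-C3 forms, and C3 now stands between the two atoms that were bonded at the start. C3-O5 is a triple bond on the left as drawn and a double bond on the right, and the product carries no formal charges. What is there at the end that was absent at the start is a carbonyl group set between C9 and N1. The imine and amino groups stay on C9, and the methyl and hydroxy groups stay on N1. At the transition state C3, C9 and N1 form a ring of three, and C3-O5 lies outside it.

Set side by side, the two drawings share a count: in each, two bonds form and one breaks, and a multiple bond of the left side stands one order down on the right. Each builds a new carbon-carbon bond, and each ends with a carbonyl group attached to nitrogen. They part on what travels. In the first reaction a hydrogen passes from one carbon to another, and a carbonyl group is in place from the start. In the second reaction a nitrogen with its methyl and hydroxy groups passes from one carbon to another, and the carbonyl group comes from carbon monoxide. Read bond by bond, one or more of the bonds that form or break in the first reaction end at a hydrogen atom, in the second reaction none does; both start from two molecules and end as one; the two are paired because their electronic barriers lie within 5.0 kcal/mol, their heavy atoms within three, they share no molecule and are not of one class.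

Count the atoms once more, arrow by arrow. Each side of the first reaction holds four carbons, three nitrogens and one oxygen. Each side of the second reaction holds four carbons, three nitrogens and two oxygens.

The level is ωB97M-V/def2-TZVP on geometries from B3LYP-D3(BJ)/def2-SVP in the gas phase throughout; each barrier is counted from the separated molecules. A frequency calculation at B3LYP-D3(BJ)/def2-SVP gives the zero-point and thermal terms; the temperature is 298.15 K.

For the first reaction, in kcal/mol: 63.1 in electronic energy, 63.2 with zero-point energy, 62.1 as an enthalpy, 76.4 as a free energy (harmonic, 1 atm), 74.4 as a free energy (low modes after Grimme, 1 M).

For the second reaction, in kcal/mol: 62.1 in electronic energy, 63.0 with zero-point energy, 61.8 as an enthalpy, 73.9 as a free energy (harmonic, 1 atm), 71.9 as a free energy (low modes after Grimme, 1 M).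

At 298.15 K a move of the standard state from 1 atm to 1 M takes 1.9 kcal/mol (RT ln 24.46) off both free-energy barriers: two molecules become one saddle point in each reaction. The low modes' treatment after Grimme moves the first reaction's barrier by about 0.0 and the second's by about -0.1 kcal/mol in the last step, apart from the standard state.

In electronic energy the two barriers lie within 1.0 kcal/mol of each other; in free energy (low modes after Grimme, 1 M) the first reaction's is the higher by 2.5 kcal/mol. Zero-point energy changes the first reaction's barrier less the second's by -0.8, the step to enthalpy by +0.1, the step to free energy by +2.2 and the last step by 0.0 kcal/mol: +1.5 kcal/mol in all, from +1.0 kcal/mol in electronic energy to +2.5 kcal/mol in free energy (low modes after Grimme, 1 M); a plus raises the first reaction's barrier against the second's. The largest of the four parts is that of the step to free energy; that step leads in 42 of every 100 pairs of this kind (a hydrogen at the changing bonds in one reaction alone; both from two molecules to one) chosen as this one is, computed alike, in which one step leads at all; the step to free energy and zero-point energy pull against each other. From enthalpy to free energy (harmonic, 1 atm) the first reaction's barrier shifts by +14.3 and the second reaction's by +12.1 kcal/mol; 2.2 kcal/mol lies between the two steps, and the higher one is the first reaction's. The first reaction: translation +10.7, rotation +5.7, vibrations -2.1 kcal/mol: together the step of +14.3 kcal/mol from enthalpy to free energy (harmonic, 1 atm). Of the second reaction's step of +12.1 kcal/mol from enthalpy to free energy (harmonic, 1 atm), translation gives +10.5, rotation +3.0, the vibrations -1.4 kcal/mol. From the motion of whole molecules (translation and rotation) come 2.9 kcal/mol between the two steps, and 0.7 kcal/mol of that is taken back by the vibrations; the larger of the two differences comes from the motion of whole molecules in 82 of 100 pairs of this kind in which this step leads. The zero-point step is the lower where a hydrogen is among the atoms whose bonds form or break, as in 67 of 100 pairs of this kind; here every pair of the kind is counted, whichever step leads, and only the two zero-point steps are compared.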